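Bonds for `CC[C:5](C)=[N+:2]=[N-:7].O=[N+]([O-])[CH:3]=[CH2:9]>>CC[C@:5]1(C)[N:2]=[N:7][CH2:9][C@@H:3]1[N+](=O)[O-]`: C5-C3 and N7-C9 form, and nothing breaks outright. As drawn, from left to right, this step is a 1,3-dipolar cycloaddition of a diazo compound to an alkene.

Note to self: take the partners one at a time. The diazo compound `CC[C:5](C)=[N+:2]=[N-:7]` has C5 as its carbon, drawn doubly bonded to N2, and N2 is drawn doubly bonded to the terminal N7. Formal charges as drawn: plus on N2, minus on N7. C5 carries a methyl group and an ethyl group and has no hydrogen. N7 has no neighbour but N2.

The alkene `O=[N+]([O-])[CH:3]=[CH2:9]` has C3 and C9 as its two doubly bonded carbons. C3 carries the nitro group and one hydrogen. C9 is a plain methylene end with two hydrogens. The nitro group is attached directly to reacting atom C3, but its nitrogen and oxygens carry no labels, and none of its bonds is among those that change. The same goes for the methyl and ethyl groups on C5.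

Now the connections. The diazo carbon C5 bonds to C3, the carbon with the nitro group, and the terminal N7 bonds to the methylene carbon C9. This pairing places the two substituted carbons side by side in `CC[C@:5]1(C)[N:2]=[N:7][CH2:9][C@@H:3]1[N+](=O)[O-]`, with the methylene carbon attached to nitrogen.

Bond by bond, from the drawings: C5-N2 drops to a single bond. C3-C9 drops to a single bond. N2-N7 is drawn double on both sides of the arrow.

The product ring runs C5, N2, N7, C9, C3 and back to C5. That is a five-membered ring, and its one double bond lies between the two nitrogens. No atom is lost on the way from the partners to the ring. The formal charges on N2 and N7 are gone in the product, while the nitro group keeps its own pair of charges.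

Substituents in the product: C5 now has four different neighbours, namely methyl, ethyl, N2 and C3. C3 also has four different neighbours, namely the nitro group, hydrogen, C5 and C9. Both are drawn as defined stereocentres. C9 remains a methylene, now between N7 and C3.

At the saddle point, the reacting atoms C5, N2, N7, C9 and C3 form a ring of five atoms.

At B3LYP-D3(BJ)/def2-SVP in the gas phase: electronic energies, counted from the complex of the two partners; a bond's progress is the share made of its change in Wiberg bond order between the path's two ends. 9.8 kcal/mol up to the saddle point, -27.2 kcal/mol from end to end of the path. The saddle point in numbers: C5-C3 2.33 Å (bond order 0.28) and N7-C9 2.10 Å (bond order 0.40). On the mean the two forming bonds have come 33% of their way at the saddle point; the 657 steps of its class computed alike show a median of 34%, eight of ten between 27% and 39%: this step lies inside that span. Up to a reaction energy of -23.3 kcal/mol, their median, these steps make up the more downhill half, with saddle points at a median of 32%; the other half at 37%: in this class the bonds have come less far at the saddle points of the more downhill steps; this step is of the more downhill half. Beside two other classes computed alike, from the most downhill on, each with its median reaction energy and the median of how far the bonds have come at its saddle points: a diimide reduction of an alkyne, 67 steps: -89.5 kcal/mol, 15%; this step's class, 657 steps: -23.3 kcal/mol, 34%; an electrocyclic ring opening of a cyclobutenone to a vinylketene, 632 steps: -1.5 kcal/mol, 59%. Eight of ten or more of the steps of this step's class keep within 7 points of its median; allow for as much on a next step of the class; less far the more downhill that next step is. For steps of this kind the more reliable ωB97M-V/def2-TZVP puts the reaction energy about 8 kcal/mol lower than B3LYP-D3(BJ)/def2-SVP does, which would make it about -35 kcal/mol for this step. At ωB97M-V/def2-TZVP the median reaction energy for this step's class would be about -31 kcal/mol in place of -23.3 kcal/mol.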